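I write the step down: `O=C(NCCCC[C@@H]([CH:9]=[O:6])NC(=O)OC(C)(C)C)OC.C1C[C@H]([N:10]([C:5]2=[CH:3]CCCC2)C1)[C:2]([OH:1])=O>>O=[C:2]([C@H]1/[N+:10](=[C:5]2\[C@@H:3]([C@@H:9]([OH:6])[C@@H](NC(=O)OC(C)(C)C)CCCCNC(OC)=O)CCCC2)CCC1)[O-:1]`.

C9-C3 has to form. O6-H1 has to form. H1-O1 has to break. The step is an addition of a proline enamine to an aldehyde.

I read the atoms off the drawing. C9 is the aldehyde carbon of the substrate, and O6 is its oxygen. C3 is a ring carbon of the cyclohexanone proline enamine. It is joined to C5, and C5 bears N10. H1 sits on O1 of the acid group. In the product N10 carries a positive charge and O1 a negative one. C5-C3 drops to a single bond. N10-C5 becomes double. C9-O6 becomes a single bond.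

One saddle point stands between the two sides. How high is it? Does the answer hang on the kind of energy? Does it hang on the zero of the count?

I need a number now, and I fix its terms: counting starts at the separate molecules, with gas-phase electronic energy, unless noted. Both geometries and energies rest on a neural network potential named OrbMol v2. The step carries a 9.1 kcal/mol barrier above the isolated molecules, in electronic energy. The barrier is that of one initial conformer.

Now I go from the bare electronic energy to free energy. The low modes get the treatment after Grimme: each vibration's entropy lies between that of a harmonic oscillator and that of a free rotor, the softer the vibration the closer to the rotor, while zero-point energy and enthalpy stay harmonic. In free energy (low modes treated after Grimme, at 298 K and 1 atm), the barrier from the separated molecules is 16.9 kcal/mol above its value in electronic energy. The step now has a 26.0 kcal/mol barrier above the separate molecules, in free energy.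

Next I move the zero of the count. The electronic barrier is 10.8 kcal/mol higher from the complex of the two partners than from the separated molecules. From that other zero I write down a 19.9 kcal/mol barrier above the complex of both partners, in electronic energy. On the free-energy side I write down a 21.4 kcal/mol barrier above the complex of the two partners, in free energy.

Last, I turn to the product side. The step has a -9.3 kcal/mol reaction energy from the first minimum to the last (the zero here is the complex, not the separated molecules), in electronic energy. The potential imitates ωB97M-V in def2-TZVPD. A correction fitted to DFT on related steps lowered the energy of the saddle point by three tenths of a kcal/mol. Electronic energies hold no zero-point energy, and a hydrogen moves in this step. Not drawn is a hydrogen bond at the end, from a hydrogen on nitrogen of the substrate to a carbonyl oxygen of the cyclohexanone proline enamine.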